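Start with what is drawn: `O=c1o[cH:7][cH:6][cH:8][cH:2]1.c1coc([CH:9]=[CH2:5])n1>>O=C1O[C@H:7]2[CH:6]=[CH:8][C@@H:2]1[CH2:5][C@H:9]2c1ncco1`. On the pyrone ring, C7 carries the ring oxygen and C2 sits next to the ring carbonyl carbon. On the alkene, C9 bears the oxazole ring and C5 is a methylene end. What has to happen? Two bonds form, C2-C5 and C7-C9, while C5-C9, C2-C8 and C6-C7 drop to single bonds and C8-C6 rises to a double bond.

As drawn, from left to right, this step is a Diels-Alder reaction of a 2-pyrone with an alkene.

What would you forecast from these structures alone? The forecaster reasoned that the pyrone ring would give up some delocalisation as a diene. The forecaster judged the oxazole to be no strong activating group. The forecaster concluded that the barrier would sit above that of a typical activated pairing. The forecaster reasoned that turning two pi bonds into two sigma bonds should release energy, but that the lost delocalisation and the bridged bicyclic product would offset part of that gain. The step would still run downhill.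

Now to the numbers, and first to what they mean: unless the sentence names something else, read every energy as electronic energy at ωB97M-V/def2-TZVP on geometries from B3LYP-D3(BJ)/def2-SVP in the gas phase and every barrier as measured from the separated molecules. How high is the barrier? The calculation arrives at a barrier of 19.7 kcal/mol above the separated molecules, in electronic energy at ωB97M-V/def2-TZVP//B3LYP-D3(BJ)/def2-SVP in the gas phase. On the height of this climb, the blind forecast of 25.0 kcal/mol for the barrier in electronic energy above the separated molecules at ωB97M-V/def2-TZVP//B3LYP-D3(BJ)/def2-SVP in the gas phase came out 5.3 kcal/mol too high.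

Now walk through the kinds of energy. The first stop is a barrier of 21.1 kcal/mol above the separated molecules, in electronic energy with zero-point energy at ωB97M-V/def2-TZVP//B3LYP-D3(BJ)/def2-SVP in the gas phase. Next comes a barrier of 20.4 kcal/mol above the separated molecules, in enthalpy at ωB97M-V/def2-TZVP//B3LYP-D3(BJ)/def2-SVP in the gas phase. What about free energy? The harmonic treatment yields a barrier of 34.4 kcal/mol above the separated molecules, in free energy (harmonic, 1 atm) at ωB97M-V/def2-TZVP//B3LYP-D3(BJ)/def2-SVP in the gas phase.

And the low modes? In the treatment after Grimme, each vibration's entropy lies between that of a harmonic oscillator and that of a free rotor, the softer the vibration the closer to the rotor, while zero-point energy and enthalpy stay harmonic. This treatment yields a barrier of 35.1 kcal/mol above the separated molecules, in free energy (low modes after Grimme, 1 atm) at ωB97M-V/def2-TZVP//B3LYP-D3(BJ)/def2-SVP in the gas phase. At the other standard state you find a barrier of 33.2 kcal/mol above the separated molecules, in free energy (low modes after Grimme, 1 M) at ωB97M-V/def2-TZVP//B3LYP-D3(BJ)/def2-SVP in the gas phase.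

Now keep the geometries and change the method. One set of structures, the saddle point and the minima on both sides as optimised at B3LYP-D3(BJ)/def2-SVP, gives a barrier in electronic energy above the separated molecules in the gas phase of 15.4 kcal/mol at B3LYP-D3(BJ)/def2-SVP, 15.9 kcal/mol at M06-2X/6-31G(d), 12.3 kcal/mol at PBE0-D3(BJ)/def2-SVP, 20.4 kcal/mol at ωB97X-D/6-311+G(d,p) and 19.7 kcal/mol at ωB97M-V/def2-TZVP.

And a continuum solvent? Going from the gas phase to the SMD (solvation model based on density) continuum model of acetonitrile at B3LYP-D3(BJ)/def2-SVP, in electronic energy, moves the barrier, counted from the separated molecules, by 0.1 kcal/mol: the two values count as about the same. For the other solvent, going from the gas phase to the SMD (solvation model based on density) continuum model of toluene at B3LYP-D3(BJ)/def2-SVP, in electronic energy, moves the barrier, counted from the separated molecules, by 0.4 kcal/mol: the two values count as about the same.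

Where does the step lead? The path ends with a -22.3 kcal/mol reaction energy between the minima at the two ends of the path, in electronic energy at ωB97M-V/def2-TZVP//B3LYP-D3(BJ)/def2-SVP in the gas phase. The free molecules show a -28.9 kcal/mol reaction energy between the separate, relaxed molecules of the two sides, in electronic energy at ωB97M-V/def2-TZVP//B3LYP-D3(BJ)/def2-SVP in the gas phase. The blind forecast of -15.0 kcal/mol for the reaction energy in electronic energy between the separate, relaxed molecules of the two sides at ωB97M-V/def2-TZVP//B3LYP-D3(BJ)/def2-SVP in the gas phase came out 13.9 kcal/mol too high.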